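We begin with the ring of atoms in which the bonds change, and for that we write the whole step on the board: `CC(=O)/[CH:9]=[N+:1](/C)[O-:3].C[C:7](C=O)=[CH2:8]>>CC(=O)[C@H:9]1[N:1](C)[O:3][C@@:7](C)(C=O)[CH2:8]1`.

As drawn, from left to right, this step is a 1,3-dipolar cycloaddition of a nitrone to an alkene.

Let us walk round those atoms. C9 carries the acetyl group and is double bonded to N1. N1 carries a methyl group and is bonded to O3. On the alkene, C7 carries a methyl group and the formyl group and is double bonded to the methylene end, C8. Two bonds form, C9-C8 and O3-C7. C9-N1 drops to a single bond, and so does C8-C7. In the nitrone, N1 bears a formal plus charge and O3 a formal minus charge; in the product, both atoms are neutral.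

At the saddle point, these reacting atoms form a ring of five, and the arrangement is exo, with the formyl group as the reference. We have the saddle point and the minima on both sides optimised at B3LYP-D3(BJ)/def2-SVP in the gas phase. Every other level on our board is a single point on those geometries.

So what do we ask? How high is the barrier at the geometry's own level? What becomes of it at B3LYP/6-31G(d), and what at B3LYP-D3(BJ)/6-31G(d)? And what does each level say of the reaction energy?

Let us fix our convention before any number: energies are given in electronic energy at B3LYP-D3(BJ)/def2-SVP in the gas phase and a barrier is counted from the separated molecules, unless something else is named.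

We take the shifts before the barriers. From B3LYP-D3(BJ)/def2-SVP to B3LYP/6-31G(d)//B3LYP-D3(BJ)/def2-SVP the barrier, counted from the separated molecules, rises by 9.7 kcal/mol; both barriers are in electronic energy in the gas phase.

The other single point has that same basis set, with the method name of the geometry's own level. From B3LYP-D3(BJ)/def2-SVP to B3LYP-D3(BJ)/6-31G(d)//B3LYP-D3(BJ)/def2-SVP the barrier, counted from the separated molecules, moves by 0.3 kcal/mol: the two values count as about the same; both barriers are in electronic energy in the gas phase.

Now we write the barriers themselves on the board. On the geometries optimised at B3LYP-D3(BJ)/def2-SVP, the saddle point's and those of the minima on both sides, the barrier in electronic energy above the separated molecules in the gas phase comes to 8.1 kcal/mol at B3LYP-D3(BJ)/def2-SVP, 17.8 kcal/mol at B3LYP/6-31G(d) and 8.4 kcal/mol at B3LYP-D3(BJ)/6-31G(d).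

That leaves the far end of the step, the product `CC(=O)[C@@H]1C[C@](C)(C=O)ON1C`, set against the two reactants. For this pair the calculation finds a -25.5 kcal/mol reaction energy in electronic energy between the separate, relaxed molecules of the two sides at B3LYP-D3(BJ)/def2-SVP in the gas phase. Next on the board comes a -18.4 kcal/mol reaction energy in electronic energy between the separate, relaxed molecules of the two sides at B3LYP/6-31G(d)//B3LYP-D3(BJ)/def2-SVP in the gas phase. The last entry is a -26.4 kcal/mol reaction energy in electronic energy between the separate, relaxed molecules of the two sides at B3LYP-D3(BJ)/6-31G(d)//B3LYP-D3(BJ)/def2-SVP in the gas phase.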